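In `C=CC[N+:2](=[CH2:6])[O-:5]` the carbon C6 is an unsubstituted methylene end, doubly bonded to N2, which carries the formal positive charge, an allyl group and the negatively charged oxygen O5. In `C/[CH:7]=[CH:1]/[N+](=O)[O-]` the alkene carbon C7 bears a methyl group and its neighbour C1 bears the nitro group. The product `C=CC[N:2]1[CH2:6][C@H:7](C)[C@@H:1]([N+](=O)[O-])[O:5]1` contains a five-membered ring of N2, C6, C7, C1 and O5. To reach it, C6-C7 forms and O5-C1 forms, while C6-N2 drops to a single bond and C7-C1 drops to a single bond. At the transition state the reacting atoms form a ring of five, in the endo arrangement.

From the structures alone, the forecaster reasoned that the nitro group would pull electron density away from C1 and that O5 would reach for this carbon, mistaking C1 for the electrophilic end, which in this nitroalkene is the far carbon C7. It reasoned that the open methylene end at C6 should help the carbon-carbon bond to form. The methyl group on C7 was expected to add something to the barrier. The forecaster thought that the nitroalkene would keep the orbital gap to the nitrone small, so that the climb should stay moderate. For the reaction energy, the forecaster argued that two pi bonds would be traded for two sigma bonds with a strong release of energy. It expected this release to be tempered by the closing of the ring and by the lost conjugation of the nitro group with the former alkene.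

A convention is needed at this point: the level is ωB97M-V/def2-TZVP//B3LYP-D3(BJ)/def2-SVP in the gas phase and the energies are given in electronic energy, unless something else is named; a barrier is counted from the separated molecules. For this saddle point the calculation gives a 9.3 kcal/mol barrier in electronic energy above the separated molecules at ωB97M-V/def2-TZVP//B3LYP-D3(BJ)/def2-SVP in the gas phase. On the height of the climb, the blind forecast of 11.0 kcal/mol for the barrier in electronic energy above the separated molecules at ωB97M-V/def2-TZVP//B3LYP-D3(BJ)/def2-SVP in the gas phase lies 1.7 kcal/mol over the calculated value and counts as a hit. The two sides of the reaction are separated by a reaction energy in electronic energy between the separate, relaxed molecules of the two sides at ωB97M-V/def2-TZVP//B3LYP-D3(BJ)/def2-SVP in the gas phase that comes to -37.5 kcal/mol. The blind forecast of -26.0 kcal/mol for the reaction energy in electronic energy between the separate, relaxed molecules of the two sides at ωB97M-V/def2-TZVP//B3LYP-D3(BJ)/def2-SVP in the gas phase lies 11.5 kcal/mol over the calculated value.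

The same saddle point carries other numbers as soon as the starting point of the count is moved. The two partners form a complex on the way to the transition state, and from that minimum the calculation finds a 16.9 kcal/mol barrier in electronic energy above the complex of the two partners at ωB97M-V/def2-TZVP//B3LYP-D3(BJ)/def2-SVP in the gas phase. At the level of the geometry itself, counted from the complex of the two partners the barrier in electronic energy at B3LYP-D3(BJ)/def2-SVP in the gas phase is 11.3 kcal/mol higher than counted from the separated molecules. One caution: in a basis of this size each partner borrows the other's basis functions once the two are close, which lowers the complex and the transition state by a few kcal/mol against the separated molecules (basis-set superposition).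

Next, the geometries are kept and the level is exchanged: the barrier in electronic energy above the separated molecules in the gas phase, always with the saddle point and the minima on both sides as optimised at B3LYP-D3(BJ)/def2-SVP, comes to 2.3 kcal/mol at B3LYP-D3(BJ)/def2-SVP, 8.6 kcal/mol at B3LYP-D3(BJ)/def2-TZVP, 7.0 kcal/mol at M06-2X/6-311+G(d,p) and 9.3 kcal/mol at ωB97M-V/def2-TZVP. Against the geometry's own level, going from B3LYP-D3(BJ)/def2-SVP to B3LYP-D3(BJ)/def2-TZVP//B3LYP-D3(BJ)/def2-SVP, in electronic energy in the gas phase, raises the barrier, counted from the separated molecules, by 6.2 kcal/mol. With the other functional, going from B3LYP-D3(BJ)/def2-SVP to M06-2X/6-311+G(d,p)//B3LYP-D3(BJ)/def2-SVP, in electronic energy in the gas phase, raises the barrier, counted from the separated molecules, by 4.6 kcal/mol.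

The medium comes at the end. For toluene, going from the gas phase to a conductor-like polarizable continuum model of toluene at B3LYP-D3(BJ)/def2-SVP, in electronic energy, raises the barrier, counted from the separated molecules, by 1.6 kcal/mol, and going from the gas phase to the SMD (solvation model based on density) continuum model of toluene at B3LYP-D3(BJ)/def2-SVP, in electronic energy, raises the barrier, counted from the separated molecules, by 1.4 kcal/mol. For acetonitrile, going from the gas phase to a conductor-like polarizable continuum model of acetonitrile at B3LYP-D3(BJ)/def2-SVP, in electronic energy, raises the barrier, counted from the separated molecules, by 2.8 kcal/mol, and going from the gas phase to the SMD (solvation model based on density) continuum model of acetonitrile at B3LYP-D3(BJ)/def2-SVP, in electronic energy, raises the barrier, counted from the separated molecules, by 1.9 kcal/mol.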